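`C[C:4]#[CH:8].c1cc([S:2][OH:7])ccn1`

What happens to this reaction when the group on S2 is changed among 4-pyridyl, methyl, 4-methoxyphenyl and 4-(trifluoromethyl)phenyl?

Good question. Let us stay with that one position and those four groups, and start from a drawing. Here is the 4-pyridyl member as a whole: `C[C:4]#[CH:8].c1cc([S:2][OH:7])ccn1>>C[C:4](=[CH2:8])[S@:2](c1ccncc1)=[O:7]`. On the left stand the alkyne `C#CC` and the sulfur compound `OSc1ccncc1`; on the right stands the product `C=C(C)[S@@](=O)c1ccncc1`.

Follow the labels and you see what all four members share. H7 moves from O7 to C8, and S2 attaches to C4. So C8-H7 forms, C4-S2 forms and O7-H7 breaks, in the same step. C8-C4 is drawn triple in the alkyne and double in the product, and S2-O7 goes from single to double.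

Now compare the partners of the alkyne: `[OH:7][S:2]c1ccncc1`, `C[S:2][OH:7]`, `COc1ccc([S:2][OH:7])cc1` and `[OH:7][S:2]c1ccc(C(F)(F)F)cc1`. The varied group stands directly on S2, one of the reacting atoms. Three of the groups reach S2 through a carbon of a six-membered ring, and the methyl group has no ring at all. Among the three ring groups, the difference lies opposite the carbon that bears S2. There the 4-pyridyl group has a ring nitrogen, while the other two have a ring carbon carrying a methoxy or a trifluoromethyl group.

That leaves some open questions. How high is each barrier? Which other quantity changes from member to member? Where does the transition state stand?

To talk about energies we need a common footing: the level here is ωB97M-V/def2-TZVP//B3LYP-D3(BJ)/def2-SVP in the gas phase and the kind of energy electronic energy, save where another is named; a barrier is measured from the separated molecules. Take the barriers in pairs, beginning with the group without a ring and the ring with the nitrogen: the barrier in electronic energy above the separated molecules at ωB97M-V/def2-TZVP//B3LYP-D3(BJ)/def2-SVP in the gas phase for the 4-pyridyl member, 14.0 kcal/mol, and that for the methyl member, 13.8 kcal/mol, are about the same. The two substituted benzene rings make the second pair: the barrier in electronic energy above the separated molecules at ωB97M-V/def2-TZVP//B3LYP-D3(BJ)/def2-SVP in the gas phase for the 4-methoxyphenyl member, 12.7 kcal/mol, and that for the 4-(trifluoromethyl)phenyl member, 13.5 kcal/mol, are about the same. The spread comes to a range of 1.3 kcal/mol between the lowest and the highest value of the barrier in electronic energy above the separated molecules at ωB97M-V/def2-TZVP//B3LYP-D3(BJ)/def2-SVP in the gas phase in the series. Beside it stands a range of 1.4 kcal/mol between the lowest and the highest value of the barrier in electronic energy above the separated molecules at B3LYP-D3(BJ)/def2-SVP in the gas phase in the series.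

Now look at the whole reaction, from the separate molecules to the product. In rising order of the reaction energy in electronic energy between the separate, relaxed molecules of the two sides at ωB97M-V/def2-TZVP//B3LYP-D3(BJ)/def2-SVP in the gas phase: the 4-methoxyphenyl member, -30.5 kcal/mol, and the methyl member, -30.0 kcal/mol, about the same; the 4-(trifluoromethyl)phenyl member, -28.5 kcal/mol, and the 4-pyridyl member, -27.6 kcal/mol, about the same.

Next we go to the transition state, and one convention is needed for what comes: charges are IAO charges and bond orders are Wiberg bond orders in the IAO basis, at B3LYP-D3(BJ)/def2-SVP. Begin with a single distance, the one between the two atoms that become joined. In rising order of the length of C4-S2 at the transition state: the methyl member, 2.39 Å; the 4-methoxyphenyl member, 2.43 Å, and the 4-(trifluoromethyl)phenyl member, 2.46 Å, and the 4-pyridyl member, 2.46 Å, about the same. And where does the saddle point stand on the path? The transition state is central in all four members.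

Then follow the hydrogen in transit, held between its old partner and its new one. The calculation places it with C8-H7 at 1.44 Å at the transition state of the methyl member and O7-H7 at 1.17 Å. At the transition state of the methyl member, O7-H7 and C8-H7 are about equally far along. Turn to the ring with the nitrogen, and the optimised structure has C8-H7 at 1.37 Å at the transition state of the 4-pyridyl member and O7-H7 at 1.22 Å. At the transition state of the 4-pyridyl member, O7-H7 and C8-H7 are about equally far along.

What about S2 itself, the atom that carries the varied group? The computed saddle points have S2 with a charge of 0.60 e at the transition state of the methyl member and S2 with a charge of 0.62 e at the transition state of the 4-methoxyphenyl member. Beside these stand S2 with a charge of 0.63 e at the transition state of the 4-pyridyl member and S2 with a charge of 0.63 e at the transition state of the 4-(trifluoromethyl)phenyl member.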